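`c1cc2nc(n(c2cc1)Cc1ccc(cc1)F)CC([CH2:4])(C)C.[CH:5](=[CH2:1])C#N`

The bonds to look at are C4-C1 and C1-C5, in this reaction: `c1cc2nc(n(c2cc1)Cc1ccc(cc1)F)CC([CH2:4])(C)C.[CH:5](=[CH2:1])C#N>>c1(ccc(cc1)Cn1c(nc2ccccc12)CC([CH2:4][CH2:1][CH:5]C#N)(C)C)F`. C4-C1 forms. C1-C5 turns into a single bond. No bond breaks as drawn.

In kind, the step is an attack of a carbon radical on an alkene with an acceptor group.

Which groups sit on or next to the reacting atoms? C4 is the radical carbon of the substrate, a methylene carbon joined to a quaternary carbon with two methyl groups. That quaternary carbon also carries a methylene link to a fused ring system, and a ring nitrogen of that system bears a fluorobenzyl group. C1 is the methylene end of the acrylonitrile. C5 carries one hydrogen and the cyano group. In the product, C5 is the radical carbon and keeps the cyano group.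

How long is the forming bond at the saddle point? The computed saddle point has a C4-C1 length of 2.33 Å in the transition structure, and the product has a C4-C1 distance of 1.54 Å at the product end.

What happens to the alkene bond across these structures? For C1-C5 the computation finds C1-C5 of length 1.33 Å in the path's first minimum, a C1-C5 distance of 1.35 Å at the saddle point and a C1-C5 distance of 1.49 Å in the path's last minimum.

How high is the barrier to this bond formation? Here, values are gas-phase free energy (1 atm, 298 K, low modes treated after Grimme), counted from the complex of both partners. The neural network potential OrbMol v2 supplied both energies and geometries. This step has a 9.0 kcal/mol barrier. The start is one located arrangement of the partners, in one conformer, which need not be the lowest.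

And where does the product lie in energy? The step comes with a reaction energy that comes to -23.1 kcal/mol from one end of the path to the other. The potential imitates ωB97M-V/def2-TZVPD.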